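Which bonds have to break, and which change their order, when the bicyclic reactant in `C[C@@:7]12C[C@H](C(=O)C(F)(F)F)[C@@H:8]([CH:3]=[N:4]1)[N:5]=[N:6]2>>C[C:7]1=[N:4][CH:3]=[CH:8][C@@H](C(=O)C(F)(F)F)C1.[N:5]#[N:6]` parts with N5 and N6?

The step drawn here, read from left to right, is a retro-Diels-Alder loss of dinitrogen from the bicyclic adduct of an azine and an alkene.

C7-N6 and N5-C8 have to break. These are the two bonds that are lost, and no bond forms between atoms that were unbonded in the reactant. The other four changes are changes of order among atoms already bonded: C7-N4 rises to a double bond, C8-C3 rises to a double bond, C3-N4 drops to a single bond, and N6-N5 rises to a triple bond.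

The reactant is neutral and carries no formal charges. C7 and C8 are its two bridgeheads, joined by three bridges of two atoms each, and any two of these bridges make up a six-membered ring. One bridge is N5 and N6, linked by a double bond, with N5 on C8 and N6 on C7. The second is C3 and N4, also linked by a double bond, with C3 on C8 and N4 on C7. The third is a bridge of two carbons without labels: a methylene carbon on C7, and a carbon with one hydrogen on C8. That second carbon bears the trifluoroacetyl group, so this group stands next to C8 and on none of the reacting atoms. C7 bears a methyl group and no hydrogen; C8 and C3 each bear one hydrogen.

Two molecules result: dinitrogen, `N#N`, and `C[C:7]1=[N:4][CH:3]=[CH:8][C@@H](C(=O)C(F)(F)F)C1`. The second is a monocycle, a six-membered ring of C7, N4, C3, C8 and the two unlabelled carbons. Its new double bonds lie on either side of N4 and C3, and the carbon with the trifluoroacetyl group keeps its hydrogen.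

Counted from the reactant at its lowest located minimum; in this class one molecule passes through the saddle point; all at B3LYP-D3(BJ)/def2-SVP, geometries and harmonic frequencies too, as an ideal gas at 298.15 K and 1 atm. A Gibbs free energy of activation adds to the electronic barrier the changes in zero-point energy, thermal enthalpy and, times minus the temperature, entropy. 6.7 kcal/mol in electronic energy, 4.7 kcal/mol in free energy: a correction of -2.0 kcal/mol. One molecule keeps its translation and nearly all its rotation: the entropy term alone comes to -0.4 kcal/mol. Four in five of 214 counted reactions of the class show a correction from -2.4 kcal/mol to -1.9 kcal/mol, median -2.2 kcal/mol; here it lies inside that range. What to try on a further reaction of the class: take off 2.2 kcal/mol, allow a margin of 0.3 kcal/mol; at least four cases in five stayed inside that. Here: 4.5 kcal/mol with the median correction, 4.7 kcal/mol by the calculation: 0.2 kcal/mol apart, inside the margin.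

How often such an estimate holds was counted on some computed cases of the class; for further cases it may hold less often.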